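Start with what the forecaster could see, and what was hidden from it. It had the two drawn structures, the open chain `C[C:2](=[CH2:5])/[CH:1]=[CH:4]/C` and the ring `C[C:2]1=[CH:1][CH:4](C)[CH2:5]1`, the list of bonds that change, and the method to be used. It had no energy, no length and no bond order of the path.

What do the drawings tell you? In the reactant, C5 is a methylene end joined to C2, and C2 carries a methyl group. C2 is joined to C1, C1 to C4, and C4 carries the other methyl group. In the product these four carbons make up a four-membered ring. Follow the bonds one at a time. C4-C5 forms. C2-C5 drops to a single bond. C2-C1 rises to a double bond. C1-C4 drops to a single bond. Nothing on the list breaks.

Now the reasoning. The forecaster reasoned that the closure would cost energy, since a conjugated chain would be given up for a small ring. It reasoned that the reverse opening should itself be demanding, so that the forward barrier should lie above the reverse one by the energy of the reaction. The forecaster judged that the two methyl groups would matter little, and it expected a barrier close to that of the unsubstituted chain. How would the saddle point look? The forecaster argued that an energy-consuming step should have a transition state like the product, and it therefore judged the transition state to be late. The forecaster pictured the two end carbons as already twisted toward each other, and it expected a C4-C5 distance approaching that of the finished bond.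

Turn to the calculation, and take the geometry before anything else. At the saddle point the reacting atoms form a ring of four atoms, and the path has a single stage. The optimised structure has C4-C5 measuring 2.16 Å at the transition state. On that distance: the forecast of 2.15 Å for C4-C5 came out 0.01 Å too short, which counts as a hit. For the scale you want the finished ring, which shows C4-C5 measuring 1.57 Å at the product end of the path.

How far have the bonds come? One convention is needed here: by bond order is meant the Wiberg bond order in the IAO basis, by charge the IAO charge, at B3LYP-D3(BJ)/def2-SVP. The saddle point shows a bond order of 0.60 for C4-C5 at the transition state, and around the ring you find a bond order of 1.34 for C2-C5, a bond order of 1.55 for C2-C1 and a bond order of 1.34 for C1-C4. C4-C5 has covered 57% of the way to its product bond order. The blind forecast that the transition state would be late does not hold: the transition state is central.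

Does charge move between the two ends that join? The calculation finds C5 with a charge of -0.31 e at the reactant end of the path and C4 with a charge of -0.11 e. At the top of the path stand C5 with a charge of -0.29 e at the transition state and C4 with a charge of -0.08 e.

That leaves the energies, and you need to know how they are counted: unless something else is named, an energy here is an electronic energy at ωB97M-V/def2-TZVP on geometries from B3LYP-D3(BJ)/def2-SVP in the gas phase, and a barrier is counted from the minimum at the reactant end of the path. Between the two ends of the path the calculation gives a reaction energy of 5.9 kcal/mol in electronic energy between the minima at the two ends of the path at ωB97M-V/def2-TZVP//B3LYP-D3(BJ)/def2-SVP in the gas phase. How high is the climb? With the functional of the geometries you obtain a barrier in electronic energy above the minimum at the reactant end of the path at B3LYP-D3(BJ)/def2-SVP in the gas phase that comes to 42.5 kcal/mol. A second functional yields a barrier in electronic energy above the minimum at the reactant end of the path at M06-2X/def2-TZVP//B3LYP-D3(BJ)/def2-SVP in the gas phase that comes to 44.0 kcal/mol. The third one returns a barrier in electronic energy above the minimum at the reactant end of the path at ωB97M-V/def2-TZVP//B3LYP-D3(BJ)/def2-SVP in the gas phase that comes to 42.8 kcal/mol. As to the height, the blind forecast of 44.0 kcal/mol for the barrier in electronic energy above the minimum at the reactant end of the path at ωB97M-V/def2-TZVP//B3LYP-D3(BJ)/def2-SVP in the gas phase came out 1.2 kcal/mol too high, which counts as a hit.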